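Student: What happens in this step, and what does its barrier tell me about a further step of its kind?

Tutor: Look first at the groups on the reacting atoms in the drawing: `C[C@:2]1(c2ccc(F)cc2)[CH:3]=[CH:9][O:4]1>>C/[C:2](c1ccc(F)cc1)=[CH:3]/[CH:9]=[O:4]`. The step drawn here, read from left to right, is a four-electron ring opening of a 2H-oxete. The reactant has a four-membered ring made of C2, C3, C9 and O4. C2 is the ring's stereocentre and carries two groups beyond its ring bonds: a methyl group and a fluorophenyl group, whose fluorine stands para to the bond to C2. C3 and C9 each carry one hydrogen. O4 is the only heteroatom of the ring, and it is bonded to both C2 and C9. One bond breaks, O4-C2, and this opens the ring. C9-C3 drops to a single bond. C3-C2 rises to a double bond, and C2 is a stereocentre in the reactant alone. O4-C9 rises to a double bond. The product is an open-chain unsaturated aldehyde, with C9 as its carbonyl carbon and O4 as its carbonyl oxygen.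

One level serves throughout, B3LYP-D3(BJ)/def2-SVP, and the energies are electronic; the structures are the gas-phase ones throughout, and a solvent model is laid on them in single-point calculations; as its zero a barrier has the reactant at its lowest located minimum. For this step the calculation gives a barrier of 21.0 kcal/mol in the gas phase and of 18.6 kcal/mol in a conductor-like polarizable continuum model of acetonitrile, and the shift is -2.4 kcal/mol. Looking at all 318 counted steps of this class, the median of the shifts is -1.7 kcal/mol, and -2.4 kcal/mol to -0.8 kcal/mol is the span of eight in ten; this step is one of the counted; it lies at the lower edge of that span. For a further step that belongs to this class, take 1.7 kcal/mol off its barrier in the gas phase to estimate the one in the conductor-like model of acetonitrile, plus or minus 0.9 kcal/mol, the farthest that the span runs from its median; such a margin leaves the continuum model's own error aside; the margin of this class is larger than half of its median shift (0.9 kcal/mol against 1.7 kcal/mol): in eight of ten counted steps the barrier shifts the same way, by -2.4 kcal/mol at one end and -0.8 kcal/mol at the other. Taking this step as the case, 21.0 kcal/mol less 1.7 kcal/mol is 19.3 kcal/mol, beside 18.6 kcal/mol computed in the conductor-like model of acetonitrile, so that 0.7 kcal/mol lies between the two, inside the margin; with nothing taken off the gap would be 2.4 kcal/mol.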